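The step to examine is `CS[C:8]([O:3][CH2:6][C:7](OC(F)(F)F)=[CH2:1])=[S:9]>>CS[C:8](=[O:3])[S:9][CH2:1][C:7](OC(F)(F)F)=[CH2:6]`. What does the drawing say about the surroundings of the reacting atoms? C8 carries a methylthio group and is bound to both O3 and S9. O3 leads to the methylene carbon C6, and C6 is joined to C7. C7 bears the trifluoromethoxy group and is joined to the methylene end C1. That group therefore sits on the middle atom of the three-carbon chain.

What has to change? S9-C1 forms and O3-C6 breaks. C8-O3 rises to a double bond and S9-C8 drops to a single bond. C6-C7 rises to a double bond and C7-C1 drops to a single bond.

As drawn, from left to right, this step is a concerted [3,3] rearrangement of an O-allylic thiono compound to the S-allylic thiolo compound.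

The drawing leaves the rest open. How long are the two bonds at the saddle point, how far has each come, and how high does the path climb?

At the transition state the reacting atoms form a ring of six atoms, in a chair. The optimised structure has 2.56 Å for S9-C1 and 1.91 Å for O3-C6 at the transition state. What are those lengths to be set against? The path runs between O3-C6 at 1.43 Å at the reactant end of the path and S9-C1 at 1.84 Å at the product end of the path.

Length alone leaves the progress of each bond open. Bond orders are Wiberg bond orders in the IAO basis and charges are IAO charges, at B3LYP-D3(BJ)/def2-SVP. S9-C1 has made 32% of its change in bond order at the transition state, and O3-C6 has made 55% of its change in bond order. Which bond has come further? At the transition state, S9-C1 is less advanced than O3-C6.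

Which of the two carries the motion across the saddle point? The structure has a single imaginary frequency of 422i cm-1, and O3-C6 makes up 76% of the stretching of the two forming and breaking bonds in the imaginary mode.

Does charge gather on O3? The calculation places -0.28 e on O3 at the reactant end of the path and -0.38 e on O3 at the transition state.

Where between reactant and product does this point lie? In the calculation, the transition state is central. Is there a stop on the way? Here the path has a single stage.

How high is the climb? Unless something else is named, an energy here is a free energy (harmonic, 1 atm) at ωB97M-V/def2-TZVP on geometries from B3LYP-D3(BJ)/def2-SVP in the gas phase, and a barrier is counted from the reactant at its lowest located minimum. The calculation gives a barrier of 31.1 kcal/mol at ωB97M-V/def2-TZVP//B3LYP-D3(BJ)/def2-SVP in the gas phase, in free energy (harmonic, 1 atm), above the reactant at its lowest located minimum.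

And where does the step end? The computed path closes with a reaction energy of -18.5 kcal/mol at ωB97M-V/def2-TZVP//B3LYP-D3(BJ)/def2-SVP in the gas phase, in free energy (harmonic, 1 atm), between the reactant and the product, each at its lowest located minimum.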